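I start from one four-membered ring, and two paths open it. The ring is drawn for the two paths as `COC1=N[C@H](c2ccc(OC)cc2)C1` and `COC1=N[C@@H](c2ccc(OC)cc2)C1`. These two drawings are mirror images of each other, and either enantiomer can take either path. I put labels on the reacting atoms: `COc1ccc([C@H:8]2[N:4]=[C:5](OC)[CH2:3]2)cc1`. C5 carries the methoxy group and a double bond to N4. C8 carries the aryl ring, with its own methoxy group, and one hydrogen. C3 is the methylene between C5 and C8.

Now I decide what has to change. C3-C8 breaks, and that opens the ring. C3-C5 rises to a double bond. N4-C8 rises to a double bond. C5-N4 drops to a single bond. Nothing leaves and nothing is added, and each product holds the atoms of the ring. I commit to this list for both paths. One path runs as `COc1ccc([C@H:8]2[N:4]=[C:5](OC)[CH2:3]2)cc1>>COc1ccc(/[CH:8]=[N:4]\[C:5](OC)=[CH2:3])cc1`. The other runs as `COc1ccc([C@@H:8]2[N:4]=[C:5](OC)[CH2:3]2)cc1>>COc1ccc(/[CH:8]=[N:4]/[C:5](OC)=[CH2:3])cc1`.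

The bond list gives no fork, then. The fork lies in the new imine double bond, N4-C8. One path ends at the Z-imine, `C=C(/N=C\c1ccc(OC)cc1)OC`. The other ends at the E-imine, `C=C(/N=C/c1ccc(OC)cc1)OC`. I have the same bonds under two names.

That leaves me four questions. Where does each saddle point sit between ring and open chain? How high is each barrier? What does C8 carry at each saddle point? Where does each open chain lie against the ring?

I take the position of the saddle points now, for the Z-imine path and the E-imine path in turn. The transition state is central in both paths. I need one convention before I look inside them. By bond order is meant the Wiberg bond order in the IAO basis, by charge the IAO charge, at B3LYP-D3(BJ)/def2-SVP. Next I set the breaking bond and the methylene carbon of one saddle point beside those of the other. The two paths are about the same in the share of its change in bond order that C3-C8 has made and the charge on C3, all at the transition state.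

I move on to the energies. The level is ωB97M-V/def2-TZVP//B3LYP-D3(BJ)/def2-SVP in the gas phase and the energies are given in electronic energy, unless something else is named; a barrier is counted from the reactant at its lowest located minimum. Both paths start from the ring, and I put their barriers side by side. Going from the E-imine path to the Z-imine path raises the barrier in electronic energy above the reactant at its lowest located minimum at ωB97M-V/def2-TZVP//B3LYP-D3(BJ)/def2-SVP in the gas phase by 9.8 kcal/mol, from 32.3 kcal/mol to 42.1 kcal/mol. Now I can state the outcome of the fork. The E-imine path is favoured over the Z-imine path, of the paths computed.

What differs at the two saddle points? I look at the carbon that holds the aryl ring and joins the new imine double bond. The calculation places a charge of 0.08 e on C8 at the Z-imine transition state, and beside it stands a charge of 0.06 e on C8 at the E-imine transition state.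

My last structural question concerns the two open chains. Each one is an isomer of the ring, and I compare them through their reaction energies. The reaction energy in electronic energy between the separate, relaxed molecules of the two sides at ωB97M-V/def2-TZVP//B3LYP-D3(BJ)/def2-SVP in the gas phase on the E-imine path, 0.0 kcal/mol, is lower than that on the Z-imine path, 6.8 kcal/mol.

One check remains, on the two barriers. The barrier in electronic energy above the reactant at its lowest located minimum at B3LYP-D3(BJ)/def2-SVP in the gas phase on the E-imine path, 27.2 kcal/mol, is lower than that on the Z-imine path, 36.1 kcal/mol.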